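`C[CH2:5][OH:3].CC(C)(CC#N)[CH:1]=[O:4]>>C[CH:5]=[O:3].CC(C)(CC#N)[CH2:1][OH:4]`

`C[CH2:5][OH:3].CCOC(C)(C)[CH:1]=[O:4]>>C[CH:5]=[O:3].CCOC(C)(C)[CH2:1][OH:4]`

The two reactions shown share their class: either one, taken from left to right as drawn, is an uncatalysed transfer of two hydrogens from an alcohol to a carbonyl group.

Both the cyanomethyl member, drawn first, and the ethoxy member, drawn second, have the same alcohol on the left-hand side and the same aldehyde on the right-hand side. In that alcohol, H5 stands on C5 and H3 on O3. Beside it on the left-hand side stands the member's own aldehyde, with C1 double-bonded to O4. The right-hand side pairs the aldehyde with C5 double-bonded to O3 and the member's own primary alcohol, in which C1 bears the former H5 and O4 bears the former H3. Two bonds form, H5-C1 and H3-O4, and two break, H5-C5 and O3-H3. C5-O3 rises to a double bond, and C1-O4 drops to a single bond. The one group that is changed is the cyanomethyl group in the cyanomethyl member, attached through its methylene carbon, and the ethoxy group in the ethoxy member, attached through its oxygen. On the left-hand side, this group sits on the carbon bonded to the aldehyde carbon C1. On the right-hand side, it sits on that same carbon, now bonded to the alcohol carbon C1. On each side, one carbon stands between the group and C1.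

Right-hand side less left-hand side, taken between the separate, relaxed molecules of the two sides: that is either member's reaction energy; a difference of 1.0 kcal/mol or less is too close to call; above that, the lower reaction energy is the more negative or less positive one; the four reaction energies are electronic energies, computed at B3LYP-D3(BJ)/def2-SVP; the structures of reactants and products were optimised once, in the gas phase, and both media use them. The reaction energies in the gas phase are -1.5 kcal/mol (the cyanomethyl member) and -4.0 kcal/mol (the ethoxy member); the ethoxy member's reaction energy is the lower of the two, by 2.5 kcal/mol. The cyanomethyl member's reaction energy in a conductor-like polarizable continuum model of acetonitrile amounts to -2.2 kcal/mol, the ethoxy member's to -3.7 kcal/mol; the two differ by 1.5 kcal/mol, with the ethoxy member the lower. The ethoxy member's reaction energy less the cyanomethyl member's equals the energy of an exchange on paper, in which the ethoxy member's reaction runs forwards and the cyanomethyl member's backwards. Putting the conductor-like model of acetonitrile in place of the gas phase shifts the cyanomethyl member's reaction energy by -0.7 kcal/mol and the ethoxy member's by +0.3 kcal/mol; the difference was -2.5 kcal/mol and becomes -1.5 kcal/mol: a change of 1.0 kcal/mol. From 215 reactions of this class 242 pairs were formed and counted: a reaction energy shifts by 0.8 kcal/mol in the median, a difference by 0.5 kcal/mol (sizes only); eight in ten differences change by 1.1 kcal/mol at most; for the 153 pairs that can be ranked in the gas phase, the ranking in the conductor-like model of acetonitrile is the same in 143, reversed in none and too close to call in 10; this pair was itself counted. For one more pair from the class, the difference in the gas phase serves as the estimate in the conductor-like model of acetonitrile, to within 1.1 kcal/mol eight times out of ten; the lower member stays the lower in 143 of 153 pairs that can be ranked; single reaction energies are shifted more, but less than twice as much: 0.8 kcal/mol against 0.5 kcal/mol in the median; the accuracy of the continuum model is not what these counts test. The rule, applied to this pair, misses by 1.0 kcal/mol, within the 1.1 kcal/mol allowed; in the gas phase as in the conductor-like model of acetonitrile, the lower reaction energy belongs to the ethoxy member.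

How often such an estimate holds was counted on some computed cases of the class; for further cases it may hold less often.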